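Which bonds have to be made and which broken, and between which labelled atoms? You read them off the reaction as drawn: `CO[B:8](OC)[CH2:9][C:2]#[C:4]c1ccncc1.[CH2:5]=[O:3]>>CO[B:8](OC)[O:3][CH2:5][C:4](c1ccncc1)=[C:2]=[CH2:9]`. The step drawn here, read from left to right, is a propargylboration of an aldehyde, in which the far end of the triple bond takes the carbonyl carbon over a ring of six.

Take the left side. What is the boron compound? It is a boronic ester: B8 carries two methoxy groups and the methylene carbon C9, C9 is bonded to C2, and C2 is joined to C4 by a triple bond. What sits on C4? A pyridine ring, attached through the carbon opposite its nitrogen. The partner is formaldehyde, with C5 double-bonded to O3 and two hydrogens on C5.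

Now compare the two sides, atom by atom. Which bonds are new? C4-C5 forms, and B8-O3 forms. Which bond is gone? C9-B8 breaks, and with that the boron passes from C9 to O3. Look next at the chain of carbons: C2-C9 rises to a double bond, and C4-C2, triple on the left, is a double bond on the right. At the former carbonyl group, O3-C5 drops to a single bond.

What do you have on the right, then? An allene, with C9 as its methylene end, C2 at its centre, and C4 at its other end, bearing the pyridine ring and the methylene carbon C5. It is also a borate ester: B8 now has three oxygens on it, the two of the methoxy groups and O3.

All energies are electronic energies in the gas phase; both levels are run on one set of geometries, from B3LYP-D3(BJ)/def2-SVP; a reaction energy is the difference between the separate, relaxed molecules of the two sides. The reaction energy of this step is -51.0 kcal/mol at B3LYP-D3(BJ)/def2-SVP, -48.1 kcal/mol at ωB97M-V/def2-TZVP; that is a shift of +2.9 kcal/mol. Among the 34 steps counted for this class, the median shift is +3.8 kcal/mol and eight of ten fall between +2.9 kcal/mol and +4.7 kcal/mol; among those counted, this step lies at the lower end of that span. On a further step of the class, its reaction energy at B3LYP-D3(BJ)/def2-SVP plus 3.8 kcal/mol stands for the one at ωB97M-V/def2-TZVP, usually to within 0.9 kcal/mol, as far as that span reaches from the median; such a margin covers the move from one level to the other and says nothing of the error left at the second. For this step the rule yields -51.0 kcal/mol plus 3.8 kcal/mol, that is -47.2 kcal/mol, against -48.1 kcal/mol at ωB97M-V/def2-TZVP; the difference, 0.9 kcal/mol, is inside the margin.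

How often such an estimate holds was counted on some computed cases of the class; for further cases it may hold less often.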